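The case under discussion is this structure: `C(Oc1[n:2]([c:7](-[c:9]2[c:6](ccc[cH:5]2)[O:4]C)[cH:3]n1)[CH3:1])CCc1ccccc1`. Read from the methoxy end, the methyl group leads through O4 to C6 of a benzene ring, and that ring runs from C6 to C9, which also bonds to C5 and to C7. C7 belongs to an imidazole ring, whose carbon between the ring nitrogens carries a phenylpropoxy chain. The other imidazole nitrogen, unlabelled in the drawing, stands between that carbon and C3. The moving part is C9-C7. The motion is the passage of two joined aromatic rings through one plane. Of the four atoms beside the axis, C6 bears a methoxy group, C5 bears a hydrogen, N2 bears a methyl group and C3 bears a hydrogen. The origin of both energies and geometries is OrbMol v2, which is a neural network potential. At the transition state C6 faces C3 and C5 faces N2. A second flat form, C6 beside N2, was left out. The forecast came first, from the drawing and the motion alone.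

The forecaster began with the form at the start of the path and judged the rings well twisted, with the methyl group on N2 pressing against whichever ortho position lay near it and the methoxy oxygen adding further crowding. That twist was taken to exceed the one a plain phenyl would show on this ring, yet to stop short of perpendicular, because some conjugation between the rings remained. The methoxy group was pictured lying nearly in the plane of its own ring with its methyl pointing away from the imidazole, and the long phenylpropoxy chain was set aside as a spectator. The forecaster judged this flat form the easier of the pair, its main contact being H5 against the methyl group on N2, real but moderate because the imidazole ring splayed its substituents outward. On the other side the methoxy oxygen met H3, a contact the forecaster thought mildly attractive, since that ring hydrogen was somewhat acidic. Regained conjugation was counted as offsetting part of the strain, and rotation of the methyl group and opening of the bond angles as easing the contact further. The forecaster therefore settled on a modest barrier.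

The calculation is told here in its own order, geometry before energy, with each forecast set beside its result. The twist about C9-C7 passes from about 45° in the form it leaves to 1° at the saddle point and to about 40° in the form it reaches. The guess for the twist at the start, 57°, lay about 12° too wide. The potential was fitted to ωB97M-V in def2-TZVPD. At the saddle point, where C6 meets C3, O4···H3 is down to 2.18 Å. At the transition state, where C5 meets N2, H5···H1 is down to 2.02 Å. At the transition state the torsion angle C6-C9-C7-N2 comes to -177°. C9-C7 keeps the value 1.47 Å from start to end, and the angle C6-C9-C7 keeps the value 121° from start to end. The energies come next. Barriers count from the first minimum, in gas-phase electronic energy. The rotation makes a climb of 4.2 kcal/mol to the saddle point. A single initial conformer lies behind the barrier. End minus start comes to 0.5 kcal/mol, and the two count as level. Set against the forecast, the guess for the barrier, 4.5 kcal/mol, proved 0.3 kcal/mol too high.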